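The question is how high the barrier of this step stands, and what its number depends on. The reaction as drawn, `Clc1ccc([N:6]=[N+:1]=[N-:8])cc1.c1csc([C:4]#[CH:9])c1>>Clc1ccc(-[n:6]2[n:1][n:8][cH:9][c:4]2-c2cccs2)cc1`, puts a chlorophenyl ring on azide nitrogen N6 and a thiophene ring on alkyne carbon C4, while N8 ends the azide and C9 carries a hydrogen. The new bonds N6-C4 and N8-C9 close a ring through N6, N1, N8, C9 and C4.

As drawn, from left to right, this step is a 1,3-dipolar cycloaddition of an azide to an alkyne.

The forecaster reasoned that the chloro group would make the azide a little more willing to accept electrons at its terminal nitrogen. The thienyl group should raise the alkyne's donor ability and should stabilise any partial positive charge on C4. Conjugation on either partner should lower the reactivity somewhat. Two ring groups on neighbouring atoms would add repulsion at the saddle point. The forecaster judged the barrier from these terms. For the overall change, the forecaster reasoned that two pi bonds going over into two new sigma bonds plus an aromatic ring should release much energy. Lost conjugation of the alkyne with the thiophene would be partly repaid by aryl conjugation with the triazole.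

Here the level is ωB97M-V/def2-TZVP//B3LYP-D3(BJ)/def2-SVP in the gas phase, energies are told in electronic energy and a barrier is measured from the separated molecules, save where something else is named. The saddle point has a barrier that comes to 18.9 kcal/mol in electronic energy above the separated molecules at ωB97M-V/def2-TZVP//B3LYP-D3(BJ)/def2-SVP in the gas phase. The blind forecast of 25.5 kcal/mol for the barrier in electronic energy above the separated molecules at ωB97M-V/def2-TZVP//B3LYP-D3(BJ)/def2-SVP in the gas phase lies 6.6 kcal/mol over the calculated value.

The first correction concerns vibration. Zero-point energy is the vibrational energy that a molecule keeps even at absolute zero. With that term the saddle point has a barrier that comes to 19.3 kcal/mol in electronic energy with zero-point energy above the separated molecules at ωB97M-V/def2-TZVP//B3LYP-D3(BJ)/def2-SVP in the gas phase. Enthalpy brings a barrier that comes to 19.1 kcal/mol in enthalpy above the separated molecules at ωB97M-V/def2-TZVP//B3LYP-D3(BJ)/def2-SVP in the gas phase. The step to free energy gives a barrier that comes to 31.7 kcal/mol in free energy (harmonic, 1 atm) above the separated molecules at ωB97M-V/def2-TZVP//B3LYP-D3(BJ)/def2-SVP in the gas phase. Another treatment of the low modes gives a barrier that comes to 33.2 kcal/mol in free energy (low modes after Grimme, 1 atm) above the separated molecules at ωB97M-V/def2-TZVP//B3LYP-D3(BJ)/def2-SVP in the gas phase. Changing the standard state brings a barrier that comes to 29.8 kcal/mol in free energy (harmonic, 1 M) above the separated molecules at ωB97M-V/def2-TZVP//B3LYP-D3(BJ)/def2-SVP in the gas phase. Both changes at once bring a barrier that comes to 31.3 kcal/mol in free energy (low modes after Grimme, 1 M) above the separated molecules at ωB97M-V/def2-TZVP//B3LYP-D3(BJ)/def2-SVP in the gas phase.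

The method is the next thing to vary. Level after level on the same structures (the saddle point and the minima on both sides, from B3LYP-D3(BJ)/def2-SVP), the barrier in electronic energy above the separated molecules in the gas phase reads 11.9 kcal/mol at B3LYP-D3(BJ)/def2-SVP, 15.4 kcal/mol at B3LYP-D3(BJ)/def2-TZVP, 15.2 kcal/mol at PBE0-D3(BJ)/def2-TZVP, 17.0 kcal/mol at ωB97X-D/def2-SVP and 18.9 kcal/mol at ωB97M-V/def2-TZVP. Taken one at a time, set against B3LYP-D3(BJ)/def2-SVP, B3LYP-D3(BJ)/def2-TZVP//B3LYP-D3(BJ)/def2-SVP raises the barrier, counted from the separated molecules, by 3.5 kcal/mol; both barriers are in electronic energy in the gas phase. In the same way, set against B3LYP-D3(BJ)/def2-SVP, PBE0-D3(BJ)/def2-TZVP//B3LYP-D3(BJ)/def2-SVP raises the barrier, counted from the separated molecules, by 3.3 kcal/mol; both barriers are in electronic energy in the gas phase. The third comparison is this: set against B3LYP-D3(BJ)/def2-SVP, ωB97X-D/def2-SVP//B3LYP-D3(BJ)/def2-SVP raises the barrier, counted from the separated molecules, by 5.1 kcal/mol; both barriers are in electronic energy in the gas phase.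

Continuum solvent comes last. For acetonitrile, at B3LYP-D3(BJ)/def2-SVP, in electronic energy, a conductor-like polarizable continuum model of acetonitrile in place of the gas phase raises the barrier, counted from the separated molecules, by 2.0 kcal/mol, and at B3LYP-D3(BJ)/def2-SVP, in electronic energy, the SMD (solvation model based on density) continuum model of acetonitrile in place of the gas phase raises the barrier, counted from the separated molecules, by 1.1 kcal/mol. For toluene, at B3LYP-D3(BJ)/def2-SVP, in electronic energy, a conductor-like polarizable continuum model of toluene in place of the gas phase raises the barrier, counted from the separated molecules, by 1.1 kcal/mol, and at B3LYP-D3(BJ)/def2-SVP, in electronic energy, the SMD (solvation model based on density) continuum model of toluene in place of the gas phase moves the barrier, counted from the separated molecules, by 0.3 kcal/mol: the two values count as about the same.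

What remains is where the step leads. The calculation reports a reaction energy of -70.5 kcal/mol in electronic energy between the separate, relaxed molecules of the two sides at ωB97M-V/def2-TZVP//B3LYP-D3(BJ)/def2-SVP in the gas phase. As to the reaction energy, the blind forecast of -52.0 kcal/mol for the reaction energy in electronic energy between the separate, relaxed molecules of the two sides at ωB97M-V/def2-TZVP//B3LYP-D3(BJ)/def2-SVP in the gas phase lies 18.5 kcal/mol over the calculated value. The path has a reaction energy of -63.4 kcal/mol in electronic energy between the minima at the two ends of the path at ωB97M-V/def2-TZVP//B3LYP-D3(BJ)/def2-SVP in the gas phase. The geometry's own method gives a reaction energy of -59.9 kcal/mol in electronic energy between the minima at the two ends of the path at B3LYP-D3(BJ)/def2-SVP in the gas phase.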